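What do you find on the reacting atoms of `c1coc(-c2cn[c:5]([N:2]=[N+:1]=[N-:3])[n:4]c2)n1>>c1coc(-c2cn[c:5]3[n:2][n:1][n:3][n:4]3c2)n1`? C5 carries the azide group, a chain of three nitrogens attached through N2, with N1 in the middle and N3 at the free end. Right beside C5 in the ring stands N4, a ring nitrogen that carries no substituent. As drawn, from left to right, this step is an azide-tetrazole ring closure.

What is the reactant? It is a pyrimidine, a six-membered ring with two nitrogens, and the carbon across from C5 bears an oxazole ring. As you read the azide group, N1 has a formal positive charge and N3 a formal negative one.

And the product? It is a fused system: a five-membered ring of one carbon and four nitrogens sits on a six-membered ring, with the oxazole ring on the latter. The two fused rings share C5 and N4. The product is drawn with no formal charges.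

Which bond is new? N4-N3 forms, and it closes the ring. Which bond is gone? As drawn, none breaks. C5-N2, a single bond in the azide, gains double-bond character. You now find N4 bonded to C5, N3 and its neighbouring ring carbon.

The geometries come from B3LYP-D3(BJ)/def2-SVP and stay the same at both levels; electronic energies in the gas phase are used throughout; each reaction energy is taken between the reactant and the product, each at its lowest located minimum. From B3LYP/def2-SVP to B3LYP-D3(BJ)/def2-SVP this step's reaction energy goes from 7.6 kcal/mol to 6.8 kcal/mol, a shift of -0.8 kcal/mol. Over 401 counted steps of this class, the median shift is -0.8 kcal/mol, with eight of ten between -1.2 kcal/mol and -0.3 kcal/mol; this step, one of those counted, lies inside that span. As to a further step of the class, the reaction energy at B3LYP-D3(BJ)/def2-SVP is estimated as the one at B3LYP/def2-SVP less 0.8 kcal/mol; 0.5 kcal/mol is the margin, that span's farthest reach from its median; such a margin covers the move from one level to the other and says nothing of the error left at the second. On this step 7.6 kcal/mol less 0.8 kcal/mol gives 6.8 kcal/mol, which is the value computed at B3LYP-D3(BJ)/def2-SVP to the tenth.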